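I start with what is drawn. The hydrogen member is `[CH2:9]=[CH:1][CH:7]=[CH2:6].c1cc(C[CH:2]=[O:4])ccn1>>c1cc(C[C@@H:2]2[CH2:9][CH:1]=[CH:7][CH2:6][O:4]2)ccn1`. The bromo member is `Br/[CH:9]=[CH:1]/[CH:7]=[CH2:6].c1cc(C[CH:2]=[O:4])ccn1>>Br[C@@H:9]1[CH:1]=[CH:7][CH2:6][O:4][C@H:2]1Cc1ccncc1`. The aldehyde `[O:4]=[CH:2]Cc1ccncc1` is the same in both. Its carbonyl carbon is C2, its oxygen is O4, and a methylene joins C2 to the pyridine ring. The diene has two ends, C9 and C6. Two bonds form: C9-C2 and C6-O4. I count the new ring: C2, C9, C1, C7, C6, O4. That is six atoms, one of them oxygen. The one change sits on C9. There the hydrogen member carries a hydrogen and the bromo member carries a bromine. The group stands directly on an atom that gains a bond.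

What would that do? The forecaster reasoned that the bromine would pull electron density out of the diene. That should make the diene a weaker nucleophile toward C2. A second effect should work the same way: the bromine should add repulsion along the forming C9-C2 bond. The forecaster expected the hydrogen member to have the lower barrier, and it guessed a size for the gap.

Now I need energies. What follows is electronic energy at ωB97M-V/def2-TZVP on geometries from B3LYP-D3(BJ)/def2-SVP in the gas phase, with each barrier counted from the separated molecules, wherever nothing else is named. The blind forecast that the hydrogen member would have the lower barrier does not hold: the barrier in electronic energy above the separated molecules at ωB97M-V/def2-TZVP//B3LYP-D3(BJ)/def2-SVP in the gas phase for the bromo member, 23.3 kcal/mol, is lower than that for the hydrogen member, 24.4 kcal/mol. The barrier in electronic energy above the separated molecules at ωB97M-V/def2-TZVP//B3LYP-D3(BJ)/def2-SVP in the gas phase of the bromo member lies 1.1 kcal/mol below that of the hydrogen member. On the size of the gap, the blind forecast of 2.0 kcal/mol for the gap by which the hydrogen member would lie below the other, both barriers taken in electronic energy above the separated molecules at ωB97M-V/def2-TZVP//B3LYP-D3(BJ)/def2-SVP in the gas phase, came out 3.1 kcal/mol too large.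

I move to the transition states. By bond order is meant the Wiberg bond order in the IAO basis, by charge the IAO charge, at B3LYP-D3(BJ)/def2-SVP. I begin at C9, the atom that carries the group. The charge on C9 at the transition state of the bromo member, -0.22 e, is more positive than that at the transition state of the hydrogen member, -0.30 e. Then I take the two new bonds one at a time, C9-C2 and then C6-O4, with the charges on C6, C2 and O4 beside them. The two members are about the same in the share of its change in bond order that C9-C2 has made, the share of its change in bond order that C6-O4 has made, the charge on C6, the charge on C2 and the charge on O4, all at the transition state. Where does each transition state stand on the path? The transition state is central in both members.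

Now the end of the step. The hydrogen member ends at `C1=CC[C@@H](Cc2ccncc2)OC1`, and the bromo member ends at `Br[C@@H]1C=CCO[C@H]1Cc1ccncc1`. The reaction energy in electronic energy between the separate, relaxed molecules of the two sides at ωB97M-V/def2-TZVP//B3LYP-D3(BJ)/def2-SVP in the gas phase for the hydrogen member, -29.0 kcal/mol, is higher than that for the bromo member, -31.7 kcal/mol. One more pair of barriers remains for me to read. The barrier in electronic energy above the separated molecules at B3LYP-D3(BJ)/def2-SVP in the gas phase for the hydrogen member, 18.5 kcal/mol, is higher than that for the bromo member, 17.0 kcal/mol.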